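`N#C[C:1](=[CH2:8])[CH3:9].[CH2:4]=[CH2:5]`

Start with the ring in which the bonds change, and trace it with your finger. At the saddle point the reacting atoms C1, C8, C5, C4, H9 and C9 form a ring of six atoms. Who brings what? The nitrile `N#C[C:1](=[CH2:8])[CH3:9]` brings C1, its methylene end C8, and the methyl carbon C9 with the hydrogen H9. Ethene, `[CH2:4]=[CH2:5]`, brings C4 and C5.

Now go round that ring with the drawn structures in hand. C8-C5 forms, and this new bond ties the two molecules into one chain. C4-H9 forms while C9-H9 breaks, so the hydrogen passes from the methyl group to the ethene carbon. What happens to the double bonds? C8-C1 drops to a single bond, C1-C9 rises to a double bond, and C5-C4 drops to a single bond. The cyano group stays on C1 throughout. You end with `N#C[C:1]([CH2:8][CH2:5][CH3:4])=[CH2:9]`, a propyl chain on C1 and a new methylene end at C9.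

The saddle point and the minima on both sides of it were optimised at B3LYP-D3(BJ)/def2-SVP; each further level is a single point on those structures. That leaves you with two questions. How high is the barrier of this step? And by how much does the number differ when you name another level for it? Before any energy, you need the convention: barriers are counted from the separated molecules; unless something else is named they are given in electronic energy, in the gas phase, at B3LYP-D3(BJ)/def2-SVP.

Take the differences before the barriers, and go through the levels one name at a time. Leave out the dispersion term and keep the basis set: set against B3LYP-D3(BJ)/def2-SVP, B3LYP/def2-SVP//B3LYP-D3(BJ)/def2-SVP raises the barrier, counted from the separated molecules, by 5.5 kcal/mol, both in electronic energy in the gas phase. And with the next level? Here set against B3LYP-D3(BJ)/def2-SVP, M06-2X/def2-TZVP//B3LYP-D3(BJ)/def2-SVP raises the barrier, counted from the separated molecules, by 6.2 kcal/mol, both in electronic energy in the gas phase. For the remaining level, set against B3LYP-D3(BJ)/def2-SVP, ωB97M-V/def2-TZVP//B3LYP-D3(BJ)/def2-SVP raises the barrier, counted from the separated molecules, by 7.9 kcal/mol, both in electronic energy in the gas phase.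

Only now write down the barriers themselves, in that same order of levels, each with its level beside it in your notes. For this hydrogen shift with carbon-carbon bond formation, the barrier in electronic energy above the separated molecules in the gas phase, always with the saddle point and the minima on both sides as optimised at B3LYP-D3(BJ)/def2-SVP, comes to 24.4 kcal/mol at B3LYP-D3(BJ)/def2-SVP, 29.9 kcal/mol at B3LYP/def2-SVP, 30.6 kcal/mol at M06-2X/def2-TZVP and 32.3 kcal/mol at ωB97M-V/def2-TZVP.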